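Trust only what is drawn: `[cH:9]1[cH:5][cH:10][n:4][n:8][cH:11]1.FC(F)(F)[CH:1]=[CH2:6]>>FC(F)(F)[C@@H:1]1[C@H:11]2[CH:9]=[CH:5][C@H:10]([N:4]=[N:8]2)[CH2:6]1`. The six-membered ring `c1ccnnc1` holds two adjacent nitrogens. In the labelled ring `[cH:9]1[cH:5][cH:10][n:4][n:8][cH:11]1`, C10 carries one hydrogen and stands next to N4. C11 likewise carries one hydrogen and stands next to N8, and N4 is bonded to N8. In the alkene `FC(F)(F)[CH:1]=[CH2:6]`, C1 bears the trifluoromethyl group, while C6 is a plain methylene end. Two bonds form, C10-C6 and C11-C1. C6-C1 drops to a single bond. N4-N8 and C9-C5 each rise to a double bond. As drawn, from left to right, this step is a Diels-Alder reaction of an azine with an alkene or allene.

The forecaster reasoned that the ring would be a weak partner because it would have to give up its aromatic character. It thought that the nitrogens would also withdraw electron density from the ring. The trifluoromethyl group was expected to drain the alkene, so the orbital match should be poor. The forecaster concluded that the barrier would be high. It argued that the two ring termini would start out equivalent, so the alkene would decide any imbalance between the bonds. C6 should be the less hindered carbon, and the trifluoromethyl group should stabilize whatever character was left on C1. The forecaster inferred that C10-C6 would form before C11-C1. A modestly stabilized product should place the transition state midway along the path. The forecaster also expected one transition state, with no intermediate and no shoulder on the way. Each of these expectations has to face the calculation.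

Unless the sentence names something else, read every energy as electronic energy at B3LYP-D3(BJ)/def2-SVP in the gas phase and every barrier as measured from the complex of the two partners. By bond order is meant the Wiberg bond order in the IAO basis, by charge the IAO charge.

How far apart do C10 and C6 stand, and C11 and C1? At 3% of the stretch of the path in which the bonds change, the electronic energy at B3LYP-D3(BJ)/def2-SVP in the gas phase is 13.7 kcal/mol above the complex of the two partners, with C10-C6 at 2.60 Å (bond order 0.06), C11-C1 at 2.64 Å (0.05).

Where does the transition state lie? 54% of the stretch of the path in which the bonds change lies before the transition state.

And how high is that saddle point? The calculation gives a 30.8 kcal/mol barrier at ωB97M-V/def2-TZVP//B3LYP-D3(BJ)/def2-SVP in the gas phase, in electronic energy, above the complex of the two partners. The path itself has a 29.2 kcal/mol barrier at B3LYP-D3(BJ)/def2-SVP in the gas phase, in electronic energy, above the complex of the two partners. The blind forecast of 32.0 kcal/mol for the barrier in electronic energy above the complex of the two partners at B3LYP-D3(BJ)/def2-SVP in the gas phase proved 2.8 kcal/mol too high.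

What do C10-C6 and C11-C1 look like at that saddle point? At the transition state, C10-C6 and C11-C1 are about equally far along.

Is that place on the path really the middle of the bond change? The blind forecast that the transition state would be central holds: at the transition state the two forming bonds stand, on average, at 44% of their change in bond order; under 40% counts as early and over 60% as late, so it is central; the per cent of the stretch measures something else, the place on the way.

Which of C10-C6 and C11-C1 changes sooner? The blind forecast that C10-C6 would change before C11-C1 along the path stays open: the calculation does not settle it.

Is there any stop along the way? The forecast that the path would run in one stage holds: the path has a single stage.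

Past the saddle point, how close have C10 and C6 come, and C11 and C1? At 95% of the stretch of the path in which the bonds change, the electronic energy at B3LYP-D3(BJ)/def2-SVP in the gas phase is 5.0 kcal/mol above the complex of the two partners, with C10-C6 at 1.67 Å (bond order 0.90), C11-C1 at 1.74 Å (0.86).

At 95% of that stretch the path is not yet at its end: the energy there lies 9.3 kcal/mol above the minimum at the product end of the path. The step closes with a reaction energy of -4.3 kcal/mol at B3LYP-D3(BJ)/def2-SVP in the gas phase, in electronic energy, between the minima at the two ends of the path.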